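The same two starting structures, `ClC#[N+][N-]c1ccccc1`, which carries a chlorine and a phenyl group, and the ketone `C=CC(=O)C(F)(F)F`, can join in two ways, and the paths differ in which end meets which. The labelled forms show the ends. In `Cl[C:4]#[N+:9][N-:7]c1ccccc1` a chain of three atoms does the reacting: C4 bears the chlorine, N9 in the middle bears the formal positive charge, and N7 bears the phenyl group and the formal negative charge. In `O=C(C(F)(F)F)[CH:3]=[CH2:5]` the double bond C3-C5 has two unlike ends: C3 carries a hydrogen and the trifluoroacetyl group, while C5 is a methylene end. On the substituted carbon at nitrogen path, C4-C5 forms and N7-C3 forms, giving `O=C([C@H:3]1[CH2:5][C:4](Cl)=[N:9][N:7]1c1ccccc1)C(F)(F)F`, where the carbon with the trifluoroacetyl group is bonded to N7. On the substituted carbon at carbon path, C4-C3 forms and N7-C5 forms, giving `O=C([C@@H:3]1[CH2:5][N:7](c2ccccc2)[N:9]=[C:4]1Cl)C(F)(F)F`, where that same carbon is bonded to C4. Each product is a five-membered ring of C3, C5, C4, N9 and N7. In each, C3-C5 drops to a single bond, C4-N9 drops to a double bond, C4 keeps its chlorine and N7 keeps its phenyl group.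

Three questions are open. How far have the new bonds come at each transition state? Do the two bonds of one path move in step? Which path has the lower barrier, and by how much?

Progress needs a measure: by bond order is meant the Wiberg bond order in the IAO basis, at B3LYP-D3(BJ)/def2-SVP. Take the substituted carbon at nitrogen path. C4-C5 stands at 13% of its change in bond order at the transition state of the substituted carbon at nitrogen path, and N7-C3 stands at 6% of its change in bond order. The other path pairs the ends the other way round, with C4 meeting C3 and N7 meeting C5. C4-C3 stands at 15% of its change in bond order at the transition state of the substituted carbon at carbon path, and N7-C5 stands at 18% of its change in bond order.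

How high does each transition state lie? For the energies, barriers are counted from the separated molecules; unless something else is named they are given in electronic energy, in the gas phase, at ωB97M-V/def2-TZVP//B3LYP-D3(BJ)/def2-SVP. Setting the two paths side by side, going from the substituted carbon at nitrogen path to the substituted carbon at carbon path raises the barrier in electronic energy above the separated molecules at ωB97M-V/def2-TZVP//B3LYP-D3(BJ)/def2-SVP in the gas phase by 2.6 kcal/mol, from -3.8 kcal/mol to -1.2 kcal/mol. The substituted carbon at nitrogen path is favoured over the substituted carbon at carbon path, of the paths computed.

In what do the two transition states differ? How much bonding has each one built up? The mean share of their change in bond order that the two forming bonds have made at the transition state of the substituted carbon at carbon path, 17%, is larger than that at the transition state of the substituted carbon at nitrogen path, 9%. And how evenly do the two new bonds of a path share the change? The synchronicity at the transition state of the substituted carbon at nitrogen path, 0.60, is smaller than that at the transition state of the substituted carbon at carbon path, 0.90. At the transition state of the substituted carbon at carbon path, N7-C5 and C4-C3 are about equally far along. Where do the saddle points stand along their paths? The transition state is early in both paths.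

The two products are isomers, with the same atoms connected differently around the ring. What separates them in energy? The reaction energy in electronic energy between the separate, relaxed molecules of the two sides at ωB97M-V/def2-TZVP//B3LYP-D3(BJ)/def2-SVP in the gas phase on the substituted carbon at carbon path, -71.4 kcal/mol, is higher than that on the substituted carbon at nitrogen path, -72.9 kcal/mol. The same two transition states can also be read at the level used for their geometries: the barrier in electronic energy above the separated molecules at B3LYP-D3(BJ)/def2-SVP in the gas phase on the substituted carbon at carbon path, -5.9 kcal/mol, is higher than that on the substituted carbon at nitrogen path, -9.0 kcal/mol.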